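`C[N-:4][N+:8]#[C:7]c1ccc(F)cc1.CCO[C:5]#[CH:9]>>CCO[c:5]1[n:4](C)[n:8][c:7](-c2ccc(F)cc2)[cH:9]1`

`C[N-:4][N+:8]#[C:7]c1ccc(F)cc1.c1csc([C:5]#[CH:9])c1>>C[n:4]1[n:8][c:7](-c2ccc(F)cc2)[cH:9][c:5]1-c1cccs1`

The pair shown is made of two reactions of a single class: each time, from left to right as drawn, a 1,3-dipolar cycloaddition of a nitrile imine to an alkyne.

The one change between the two structures is the group on C5: an ethoxy group, bonded through its oxygen, in the ethoxy member, and a 2-thienyl group, bonded through the ring carbon next to sulfur, in the 2-thienyl member. Each left-hand side holds two molecules. One is the same nitrile imine in both members: N4 carries a methyl group and the formal negative charge, N8 carries the formal positive charge, and C7, triple-bonded to N8, carries a para-fluorophenyl group. The other is a terminal alkyne, with C5 triple-bonded to C9 and the hydrogen on C9. Each right-hand side is a single molecule with a ring of five atoms: N4, N8, C7, C9 and C5. The new bonds are C7-C9 and N4-C5, and these two close the ring. Drawn triple on the left-hand side, C7-N8 and C9-C5 stand as ring bonds on the right-hand side, and no bond between the labelled atoms breaks. The formal charges on N4 and N8 are absent on the right-hand side. On the left-hand side the changed group sits directly on C5, an alkyne carbon and one of the atoms that takes a new bond. On the right-hand side it sits on C5 as a ring atom bonded to N4 and C9.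

A difference of 1.0 kcal/mol or less is too close to call; above that, the lower reaction energy is the more negative or less positive one; a reaction energy is, for both members, the difference between the separate, relaxed molecules of the two sides, left-hand side subtracted from right-hand side; reactants and products keep the structures optimised at B3LYP-D3(BJ)/def2-SVP, where their harmonic frequencies are computed as well; only the kind of energy changes; level and medium stay B3LYP-D3(BJ)/def2-SVP and the gas phase; in the zero-point-corrected energy each molecule's electronic energy is raised by the zero-point energy of its harmonic vibrations. In electronic energy, -120.4 kcal/mol is computed as the reaction energy of the ethoxy member, -112.1 kcal/mol as that of the 2-thienyl member, so that the ethoxy member lies 8.3 kcal/mol lower. The ethoxy member's reaction energy in the zero-point-corrected energy amounts to -114.6 kcal/mol, the 2-thienyl member's to -106.3 kcal/mol; the ethoxy member's reaction energy is the lower of the two, by 8.3 kcal/mol. The difference, the 2-thienyl member's reaction energy less the ethoxy member's, is itself a reaction energy: that of a formal exchange, the 2-thienyl member's reaction run forwards and the ethoxy member's run backwards. Between electronic energy and the zero-point-corrected energy the shifts in reaction energy are +5.8 kcal/mol for the ethoxy member, +5.8 kcal/mol for the 2-thienyl member: the difference stays at +8.3 kcal/mol, the same to the tenth. For 190 counted pairs from 199 reactions of the class, the median shift of a reaction energy is 5.9 kcal/mol in size, the median change of a difference 0.1 kcal/mol; eight in ten differences change by 0.4 kcal/mol or less; for the 136 pairs that can be ranked in electronic energy, the ranking in the zero-point-corrected energy is the same in 135, reversed in none and too close to call in 1; this pair was itself counted for the class. Looking ahead to the next pair of this class, estimate the difference in the zero-point-corrected energy by the one in electronic energy; eight times out of ten the two lie within 0.4 kcal/mol; the ranking is kept in 135 of 136 ranked pairs; for a single reaction energy the median shift is 5.9 kcal/mol: at least twice a difference's 0.1 kcal/mol; the counts compare one setting with the other and give no verdict on the harmonic treatment. The rule holds exactly here: the difference is the same to the tenth at both settings; in electronic energy as in the zero-point-corrected energy, the lower reaction energy belongs to the ethoxy member.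

How often such an estimate holds was counted on some computed cases of the class; for further cases it may hold less often.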